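The bonds that have to be made and broken stand in the labelled reaction `[H]/[N:2]=[C:7](/[C:4](O)=[CH:3]\C)[NH:8]C>>C[CH:3]([C:4](O)=[C:7]=[NH:2])[NH:8]C`: N8-C3 forms and N8-C7 breaks. What is called its class here: steps of two public data sets, computed anew, whose bonds form, break and change in order between the same elements and in the same pattern as this one's. The reactant `[H]/[N:2]=[C:7]([NH:8]C)/[C:4](O)=[CH:3]\C` is an open-chain neutral molecule, with no ring and no formal charge. Its centre is C7, which has three neighbours: the imine nitrogen N2, joined by a double bond; the amine nitrogen N8, joined by a single bond; and C4. With N2 and N8 on one carbon, C7 is the carbon of an amidine. N2 carries one hydrogen. N8 carries one hydrogen and a methyl group. C4 carries a hydroxyl group and is joined by a double bond to C3, which carries one hydrogen and a methyl group, so C4 and C3 make up an enol attached to C7 through its oxygen-bearing carbon. N8 therefore has to leave C7 and become attached to C3, the carbon beyond C4. C4-C3 drops to a single bond and C7-C4 rises to a double bond. C7-N2 is drawn as a double bond on both sides of the reaction. At the saddle point four of the five labelled atoms, N8, C3, C4 and C7, form a ring, and C7-N2 lies outside it. The product `C[NH:8][CH:3](C)[C:4](O)=[C:7]=[NH:2]` is a ketenimine: C7 now bears two double bonds, to C4 and to N2, and C3 is a saturated carbon bearing N8 beside its hydrogen and methyl group. The hydroxyl group stays on C4, and no hydrogen changes its atom. Counted from the minimum at the reactant end of the path: electronic energies, gas phase, geometries from B3LYP-D3(BJ)/def2-SVP throughout. From B3LYP/def2-SVP to B3LYP-D3(BJ)/def2-SVP this step's barrier goes from 77.1 kcal/mol to 76.5 kcal/mol: by -0.6 kcal/mol. Of its class 181 steps are computed alike: for them that move has a median of -0.4 kcal/mol, and eight of ten lie between -1.1 kcal/mol and +0.1 kcal/mol: this step lies inside that span. The class's median move, -0.4 kcal/mol, is small: what counts on a next step of this class computed alike is the allowance: the barrier at B3LYP/def2-SVP with the median added came within 0.7 kcal/mol of the barrier at B3LYP-D3(BJ)/def2-SVP in eight of ten or more of these steps. This step's own sum, 76.7 kcal/mol, misses its barrier at B3LYP-D3(BJ)/def2-SVP by 0.2 kcal/mol: within the allowance; taken as it is, the barrier at B3LYP/def2-SVP misses that at B3LYP-D3(BJ)/def2-SVP by 0.6 kcal/mol; this step is itself among the 181 steps counted.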